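A: We stand at the reactant end of the path, with every bond as drawn: `COc1ccccc1[C:5]1=[CH:8][CH:7]=[CH:9][CH2:1][S:4]1>>COc1ccccc1[C:5](/[CH:8]=[CH:7]\[CH:9]=[CH2:1])=[S:4]`.

B: Read me the ring on the left of the arrow.

A: Six atoms: S4, C1, C9, C7, C8 and C5, closed by the bond from C5 back to S4. C1 is the methylene carbon, bonded to S4 and C9. C5 is bonded to S4 and C8, and it carries the benzene ring with its methoxy group in the ortho position. C5-C8 and C7-C9 are drawn double.

B: And on the right of the arrow?

A: An open chain. S4 is bonded to C5 alone, and C1 is a methylene end on C9.

A: As drawn, from left to right, this step is a six-electron ring opening of a 2H-thiopyran, in which the bond from sulfur to the saturated ring carbon breaks, to an open-chain thiocarbonyl compound with a cis middle double bond.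

B: Name the bonds to follow.

A: S4-C1 breaks. S4-C5 rises to a double bond, C1-C9 rises to a double bond, and C7-C8 rises to a double bond. C9-C7 drops to a single bond, and C8-C5 drops to a single bond.

B: On what terms do we read the numbers?

A: Energies are given in electronic energy at B3LYP-D3(BJ)/def2-SVP in the gas phase, unless something else is named, and a barrier is counted from the minimum at the reactant end of the path. Also, the bond orders are of Wiberg's kind, in the IAO basis.

B: S4-C1 is the bond drawn as breaking. Where does it stand at the middle of the stretch?

A: The point at 50% of the stretch of the path in which the bonds change has an electronic energy at B3LYP-D3(BJ)/def2-SVP in the gas phase of 24.4 kcal/mol above the minimum at the reactant end of the path, with 2.42 Å for S4-C1 (bond order 0.56).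

B: Where does S4-C1 reach the midpoint of its change?

A: S4-C1 reaches half of its change at 52% of the stretch of the path in which the bonds change.

B: Where does the transition state lie?

A: The transition state comes at 70% of that stretch.

B: How high is it?

A: The climb comes out as a barrier of 26.3 kcal/mol at B3LYP-D3(BJ)/def2-SVP in the gas phase, in electronic energy, above the minimum at the reactant end of the path. Beside it stands a barrier of 33.1 kcal/mol at ωB97M-V/def2-TZVP//B3LYP-D3(BJ)/def2-SVP in the gas phase, in electronic energy, above the minimum at the reactant end of the path.

B: How far has S4-C1 travelled at the transition state?

A: Early or late is judged here by the bond order: the breaking bond has come 75% of its way at the transition state (early under 40%, late over 60%), which makes it late; the place on the way, in per cent of the stretch, is a second measure. Along the path the bonds change in one stage.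

B: Now S4-C1 on the product side of the transition state: what are its length and its order there?

A: The point at 97% of the stretch of the path in which the bonds change has an electronic energy at B3LYP-D3(BJ)/def2-SVP in the gas phase of 24.8 kcal/mol above the minimum at the reactant end of the path, with 2.85 Å for S4-C1 (bond order 0.13). From the point at 97% of that stretch the energy has 4.0 kcal/mol yet to fall to the minimum at the product end of the path. For the whole step the calculation gives a reaction energy of 20.8 kcal/mol at B3LYP-D3(BJ)/def2-SVP in the gas phase, in electronic energy, between the minima at the two ends of the path.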